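Let us begin at the board with the reacting atoms and whatever sits on them or next to them. Here is the formyl member as drawn: `O=C[C:5]([CH:4]=[CH2:8])=[CH2:2].Brc1ccc(C[CH:6]=[O:9])cc1>>O=C[C:5]1=[CH:4][CH2:8][C@@H:6](Cc2ccc(Br)cc2)[O:9][CH2:2]1`. On the left stands the diene `[CH2:8]=[CH:4][C:5](=[CH2:2])C=O`. C2 and C8 are its two methylene ends, and they bear nothing but hydrogen. C4 is joined to C8 and bears one hydrogen. C5 is joined to C2 and to C4, and it holds the formyl group. Opposite stands the aldehyde `[O:9]=[CH:6]Cc1ccc(Br)cc1`. Its carbonyl carbon C6 bears one hydrogen and a methylene that leads to a benzene ring with a bromine para to that methylene. O9 is the carbonyl oxygen, and it bears nothing else.

Two bonds form: C8-C6 and C2-O9. We can trace the ring with a finger: C2, C5, C4, C8, C6, O9, and back to C2. The reacting atoms make a ring of six atoms at the transition state. Going round it, C4-C5 rises to a double bond, while C8-C4, C5-C2 and C6-O9 each drop to a single bond. The drawn product is `O=C[C:5]1=[CH:4][CH2:8][C@@H:6](Cc2ccc(Br)cc2)[O:9][CH2:2]1`, a ring of six atoms with the formyl group still on C5. In that product C6 bears hydrogen, O9, C8 and the methylene.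

All four members share these atoms and these bonds, and the aldehyde is the same molecule in all four reactions, so nothing on C6 or O9 varies. What differs is the group on C5. The other three dienes are `[CH2:8]=[CH:4][C:5](=[CH2:2])C` with its methyl group, `[CH2:8]=[CH:4][C:5](=[CH2:2])C(F)(F)F` with its trifluoromethyl group and `[CH2:8]=[CH:4][C:5](=[CH2:2])Br` with its bromine. C5 takes part in neither forming bond. It is joined to C2 directly and to C8 through C4. We can group the members by the atom attached to C5: the formyl, methyl and trifluoromethyl groups attach through carbon, and the bromo member attaches through bromine. Among the three carbon groups, the formyl group alone has a double bond of its own, right beside the diene.

Before any number goes up, we ask what a forecaster would say from the structures alone. The forecaster reasoned that the diene would be the nucleophile and that the aldehyde would be a weak partner. It reasoned that the group on C5 would work mainly through induction and through the nucleophilicity of C8. It expected that the methyl group would raise the diene's occupied orbital and make C8 more nucleophilic, giving the lowest barrier of the four. The forecaster judged that bromine would pull electrons away and give some back through its lone pairs, and it expected a small net effect just above the methyl member. The forecaster mistook C8 for the end of the diene that the formyl group turns toward electrophilic character, which is in fact C2; on that mistaken premise the group should slow the attack on C6, and it should land third. The forecaster argued that the trifluoromethyl group would lower the diene's occupied orbital with no conjugation to offset it, and it expected that this member would have the highest barrier.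

Now we need an energy scale. Unless something else is named, an energy here is an electronic energy at ωB97M-V/def2-TZVP on geometries from B3LYP-D3(BJ)/def2-SVP in the gas phase and a barrier is counted from the separated molecules. The members are compared by their exo transition states, and the endo ones are left out. As to the sequence of the four climbs, the blind forecast that the barriers would rise in the order the methyl member, the bromo member, the formyl member and the trifluoromethyl member does not hold: in rising order of the barrier in electronic energy above the separated molecules at ωB97M-V/def2-TZVP//B3LYP-D3(BJ)/def2-SVP in the gas phase: the formyl member, 20.5 kcal/mol; the trifluoromethyl member, 22.6 kcal/mol; the bromo member, 25.4 kcal/mol, and the methyl member, 25.8 kcal/mol, about the same. The calculation finds a range of 5.3 kcal/mol between the lowest and the highest value of the barrier in electronic energy above the separated molecules at ωB97M-V/def2-TZVP//B3LYP-D3(BJ)/def2-SVP in the gas phase in the series.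

We now look at the two sides of each reaction, where in rising order of the reaction energy in electronic energy between the separate, relaxed molecules of the two sides at ωB97M-V/def2-TZVP//B3LYP-D3(BJ)/def2-SVP in the gas phase: the formyl member, -32.9 kcal/mol; the trifluoromethyl member, -31.4 kcal/mol; the bromo member, -29.9 kcal/mol, and the methyl member, -29.4 kcal/mol, about the same. Does the reaction energy go along with the barrier here? Among the four members, in every pair that differs in both, the lower barrier in electronic energy above the separated molecules at ωB97M-V/def2-TZVP//B3LYP-D3(BJ)/def2-SVP in the gas phase goes with the lower reaction energy between the separate, relaxed molecules of the two sides.

We turn to the saddle point itself. The optimised structure has C8-C6 at 2.11 Å and C2-O9 at 1.97 Å at the transition state of the formyl member. Beside it we write C8-C6 at 2.05 Å and C2-O9 at 2.06 Å at the transition state of the methyl member. Then come C8-C6 at 2.09 Å and C2-O9 at 1.99 Å at the transition state of the trifluoromethyl member, and C8-C6 at 2.06 Å and C2-O9 at 2.02 Å at the transition state of the bromo member. Does the C8-C6 distance at the transition state go along with the barrier? Among the four members, in every pair that differs in both, the lower barrier in electronic energy above the separated molecules at ωB97M-V/def2-TZVP//B3LYP-D3(BJ)/def2-SVP in the gas phase goes with the longer C8-C6 distance at the transition state; in two further pairs the barrier differs though that distance does not. Does the C2-O9 distance at the transition state go along with the barrier? Among the four members, in every pair that differs in both, the lower barrier in electronic energy above the separated molecules at ωB97M-V/def2-TZVP//B3LYP-D3(BJ)/def2-SVP in the gas phase goes with the shorter C2-O9 distance at the transition state; in two further pairs the barrier differs though that distance does not.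

We move from lengths to bond orders, and by bond order is meant the Wiberg bond order in the IAO basis, at B3LYP-D3(BJ)/def2-SVP. Taking the members in the same sequence on the board, C8-C6 stands at 43% of its change in bond order at the transition state of the formyl member, and C2-O9 stands at 40% of its change in bond order. C8-C6 and C2-O9 are about equally far along at the transition state of the formyl member. On the next row, C8-C6 stands at 47% of its change in bond order at the transition state of the methyl member, and C2-O9 stands at 35% of its change in bond order. Moving down the board, C8-C6 stands at 45% of its change in bond order at the transition state of the trifluoromethyl member, and C2-O9 stands at 38% of its change in bond order. On the remaining row, C8-C6 stands at 46% of its change in bond order at the transition state of the bromo member, and C2-O9 stands at 38% of its change in bond order. As for the place of the saddle point along the path, the transition state is central in all four members.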